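In `C1CC([C:2]#[N+:1][CH-:4][C:6](C2CC2)=[O:8])C1>>C1CC([c:2]2[o:8][c:6](C3CC3)[cH:4][n:1]2)C1`, the bond to be made is C2-O8. C6-O8 drops to a single bond, C4-C6 gains double-bond character, and C2-N1, drawn triple on the left, ends up inside the ring on the right. The product `c1nc(C2CCC2)oc1C1CC1` carries a five-membered ring with a cyclobutyl group and a cyclopropyl group on it.

As drawn, from left to right, this step is a ring closure of a C-acyl nitrile ylide to an oxazole.

How high is the pass that leads to this ring, and does its height stay one number when the way of counting it changes? Which kind of energy is being quoted, and at which level of theory?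

Energies are given in electronic energy at ωB97M-V/def2-TZVP//B3LYP-D3(BJ)/def2-SVP in the gas phase and a barrier is counted from the reactant at its lowest located minimum, unless something else is named. The closure meets a 0.1 kcal/mol barrier above the reactant at its lowest located minimum, in electronic energy at ωB97M-V/def2-TZVP//B3LYP-D3(BJ)/def2-SVP in the gas phase.

What happens when the bare electronic energy gives way to the next kind? Zero-point energy is the vibrational energy that a molecule retains even in its lowest vibrational state. With this term, the saddle point lands at a -0.3 kcal/mol barrier above the reactant at its lowest located minimum, in electronic energy with zero-point energy at ωB97M-V/def2-TZVP//B3LYP-D3(BJ)/def2-SVP in the gas phase. As a shift, at B3LYP-D3(BJ)/def2-SVP in the gas phase, electronic energy with zero-point energy in place of electronic energy moves the barrier, counted from the reactant at its lowest located minimum, by 0.4 kcal/mol: the two values count as about the same.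

And enthalpy? The calculation arrives at a -0.8 kcal/mol barrier above the reactant at its lowest located minimum, in enthalpy at ωB97M-V/def2-TZVP//B3LYP-D3(BJ)/def2-SVP in the gas phase. As a shift, at B3LYP-D3(BJ)/def2-SVP in the gas phase, enthalpy in place of electronic energy moves the barrier, counted from the reactant at its lowest located minimum, by 0.9 kcal/mol: the two values count as about the same.

Where does free energy place the saddle point? The harmonic treatment yields a 0.3 kcal/mol barrier above the reactant at its lowest located minimum, in free energy (harmonic, 1 atm) at ωB97M-V/def2-TZVP//B3LYP-D3(BJ)/def2-SVP in the gas phase. Beside it, at B3LYP-D3(BJ)/def2-SVP in the gas phase, free energy (harmonic, 1 atm) in place of electronic energy moves the barrier, counted from the reactant at its lowest located minimum, by 0.2 kcal/mol: the two values count as about the same. The other standard state gives a 0.3 kcal/mol barrier above the reactant at its lowest located minimum, in free energy (harmonic, 1 M) at ωB97M-V/def2-TZVP//B3LYP-D3(BJ)/def2-SVP in the gas phase. Here too, at B3LYP-D3(BJ)/def2-SVP in the gas phase, free energy (harmonic, 1 M) in place of electronic energy moves the barrier, counted from the reactant at its lowest located minimum, by 0.2 kcal/mol: the two values count as about the same.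

What does the treatment of the low modes do? It yields a 0.2 kcal/mol barrier above the reactant at its lowest located minimum, in free energy (low modes after Grimme, 1 atm) at ωB97M-V/def2-TZVP//B3LYP-D3(BJ)/def2-SVP in the gas phase. As a shift, at B3LYP-D3(BJ)/def2-SVP in the gas phase, free energy (low modes after Grimme, 1 atm) in place of electronic energy moves the barrier, counted from the reactant at its lowest located minimum, by 0.1 kcal/mol: the two values count as about the same. With the other standard state, the value is a 0.2 kcal/mol barrier above the reactant at its lowest located minimum, in free energy (low modes after Grimme, 1 M) at ωB97M-V/def2-TZVP//B3LYP-D3(BJ)/def2-SVP in the gas phase. Again as a shift, at B3LYP-D3(BJ)/def2-SVP in the gas phase, free energy (low modes after Grimme, 1 M) in place of electronic energy moves the barrier, counted from the reactant at its lowest located minimum, by 0.1 kcal/mol: the two values count as about the same.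

Do other levels on the same geometries give the same height? On the geometries optimised at B3LYP-D3(BJ)/def2-SVP, the saddle point's and those of the minima on both sides, the barrier in electronic energy above the reactant at its lowest located minimum in the gas phase comes to 1.5 kcal/mol at B3LYP-D3(BJ)/def2-SVP, 1.4 kcal/mol at B3LYP-D3(BJ)/6-31G(d), 1.2 kcal/mol at PBE0-D3(BJ)/def2-TZVP, 1.1 kcal/mol at ωB97X-D/6-311+G(d,p) and 0.1 kcal/mol at ωB97M-V/def2-TZVP. Level by level, in electronic energy in the gas phase, the change from B3LYP-D3(BJ)/def2-SVP to B3LYP-D3(BJ)/6-31G(d)//B3LYP-D3(BJ)/def2-SVP moves the barrier, counted from the reactant at its lowest located minimum, by 0.1 kcal/mol: the two values count as about the same. Likewise, in electronic energy in the gas phase, the change from B3LYP-D3(BJ)/def2-SVP to PBE0-D3(BJ)/def2-TZVP//B3LYP-D3(BJ)/def2-SVP moves the barrier, counted from the reactant at its lowest located minimum, by 0.3 kcal/mol: the two values count as about the same. In the same way, in electronic energy in the gas phase, the change from B3LYP-D3(BJ)/def2-SVP to ωB97X-D/6-311+G(d,p)//B3LYP-D3(BJ)/def2-SVP moves the barrier, counted from the reactant at its lowest located minimum, by 0.4 kcal/mol: the two values count as about the same.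

Where does the step lead?

The step has a reaction energy that comes to -36.0 kcal/mol between the minima at the two ends of the path, in electronic energy at B3LYP-D3(BJ)/def2-SVP in the gas phase.

The closure shows a reaction energy that comes to -44.2 kcal/mol between the minima at the two ends of the path, in electronic energy at ωB97M-V/def2-TZVP//B3LYP-D3(BJ)/def2-SVP in the gas phase.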